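`C=[C:9]1C=[C:5]1[CH:1]=[N+:6]=[C-:2]C`

Bonds C2-C9 and C9-C5 are the ones to be made and broken in `C=[C:9]1C=[C:5]1[CH:1]=[N+:6]=[C-:2]C>>C=[C:9]1C=[C:5]=[CH:1][N:6]=[C:2]1C`. A carbon-carbon bond forms, a carbon-carbon bond breaks, a carbon-carbon single bond becomes a double bond and a carbon-nitrogen double bond becomes a single bond: this pattern the step shares with the other members of its class, steps that start from one molecule, all from a public data set, all recomputed alike. In the steps of one class the same bonds change and the same ones share an atom; the members have at most 9 non-hydrogen atoms. The reactant is a three-membered carbon ring carrying an open chain. Its ring atoms are C9, C5 and an unlabelled carbon bearing one hydrogen; that carbon is doubly bonded to C5, and C9 bears an exocyclic methylene group. C5 is singly bonded to C1, the start of the chain. C1 bears one hydrogen and is doubly bonded to N6, which carries a formal positive charge and is doubly bonded in turn to C2. C2, the end of the chain, carries a formal negative charge and a methyl group. The new bond C2-C9 joins this end of the chain to the ring carbon that holds the methylene group. C9-C5 breaks, which opens the three-membered ring, and C1-C5 rises to a double bond. The product is a neutral six-membered ring of C9, the unlabelled carbon, C5, C1, N6 and C2, with two cumulated double bonds meeting at C5. Electronic energies in the gas phase, barriers from the minimum at the reactant end of the path; both levels on geometries from B3LYP-D3(BJ)/def2-SVP. The barrier of this step: 40.9 kcal/mol at M06-2X/def2-TZVP; 36.7 kcal/mol at ωB97M-V/def2-TZVP; the move, -4.2 kcal/mol. Eight of ten of the 38 steps of its class computed alike show a move between -2.1 kcal/mol and -0.3 kcal/mol, with a median of -1.1 kcal/mol: this step lies under the lower end of that span. For a next step computed alike expect the barrier at ωB97M-V/def2-TZVP within 1.0 kcal/mol of its barrier at M06-2X/def2-TZVP plus the class's median: in the class itself that held for eight of ten or more of the steps. With nothing added this step's barriers at M06-2X/def2-TZVP and at ωB97M-V/def2-TZVP lie 4.2 kcal/mol apart; once the median is added the distance is 3.1 kcal/mol (the sum: 39.8 kcal/mol): outside the allowance. This step is one of the 38 steps counted.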